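The step is drawn as `CC(=O)c1ccc(/[N:5]=[C:6](\C)[N-:3][N+:1]#[C:8]C)cc1>>CC(=O)c1ccc(-[n:5]2[c:8](C)[n:1][n:3][c:6]2C)cc1`. As drawn, from left to right, this step is a ring closure of an N-imidoyl nitrile imine to a 4H-1,2,4-triazole.

Both carbon atoms among the reacting atoms bear a methyl group: C8 stands at one end of the reacting chain, and C6 stands next to the other end. N5, at that other end, holds a benzene ring with an acetyl group in the para position, while N1 and N3 carry no substituent. The reactant is an open chain of five atoms in the sequence N5, C6, N3, N1, C8. N5 is joined to C6 by a double bond, C6 to N3 by a single bond, N3 to N1 by a single bond, and N1 to C8 by a triple bond. Formal charges stand on two neighbouring atoms, negative on N3 and positive on N1, and the molecule as a whole is neutral. The product is an isomer of the reactant and carries no formal charge, and the same five atoms form a five-membered ring. The one bond that forms is C8-N5, between the two ends of the chain, and it closes this ring. N5 then has three neighbours: C6, C8 and a carbon of the benzene ring. N3-C6 gains double-bond character. C8-N1, a triple bond in the reactant, and C6-N5, a double bond there, are ring bonds of the product.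

Nothing was optimised in a solvent model: the gas-phase geometries are kept, and the energy in such a model is computed on them as they are; a barrier is counted from the reactant at its lowest located minimum; one level serves throughout, B3LYP-D3(BJ)/def2-SVP, and the energies are electronic. This step's barrier stands at 5.4 kcal/mol in the gas phase and at 6.2 kcal/mol in a conductor-like polarizable continuum model of acetonitrile, and the shift is +0.8 kcal/mol. Across the 44 steps counted in this class, a median shift of +0.9 kcal/mol is found, and a span of +0.3 kcal/mol to +1.4 kcal/mol for eight of ten; this step is one of the counted; it lies within that span. Turning to a further step of this class, its barrier in the gas phase plus 0.9 kcal/mol stands for the one in the conductor-like model of acetonitrile, the margin being 0.6 kcal/mol, the span's greatest distance from the median; such a margin leaves the continuum model's own error aside; at 0.6 kcal/mol the margin is over half of the median's 0.9 kcal/mol: the rule says which way the barrier shifts rather than how far. With this step's own numbers the rule reads 5.4 kcal/mol plus 0.9 kcal/mol, or 6.3 kcal/mol; the barrier computed in the conductor-like model of acetonitrile is 6.2 kcal/mol; the gap, 0.1 kcal/mol, lies inside the margin; the barrier in the gas phase, left as it is, lies 0.8 kcal/mol from the value computed in the conductor-like model of acetonitrile.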